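`O=C(c1cccc([C:7]#[N+:1][S-:9])c1)C(F)(F)F.[CH:4]#[CH:3]`

Bonds to make, C7-C4 and S9-C3, and triple bonds to reduce in order, C7-N1 and C4-C3, are labelled in `O=C(c1cccc([C:7]#[N+:1][S-:9])c1)C(F)(F)F.[CH:4]#[CH:3]>>O=C(c1cccc(-[c:7]2[n:1][s:9][cH:3][cH:4]2)c1)C(F)(F)F`. As drawn, from left to right, this step is a 1,3-dipolar cycloaddition of a nitrile sulfide to an alkyne. One reactant is built on a benzene ring with two substituents in a meta relationship. The first substituent is a trifluoroacetyl group, a ketone carbonyl that joins the ring to a trifluoromethyl group. The second is the linear chain of C7, N1 and S9, attached to the ring through C7. Within that chain, C7 is joined to N1 by a triple bond, and N1 is joined to S9. N1 carries a formal positive charge. S9, the terminal atom of the chain, carries a formal negative charge and bears no further substituent. The other reactant is acetylene, in which C4 and C3 are joined by a triple bond and each carbon bears one hydrogen. At the ends of the new bonds, C7 pairs with C4 and S9 pairs with C3. Thus the aryl-bearing carbon of the chain meets one alkyne carbon, and the terminal sulfur meets the other. No bond of the trifluoroacetyl group or of the benzene ring changes in the step as drawn. The product contains a new five-membered ring of C7, N1, S9, C3 and C4, and it carries no formal charges. In this ring C7 bears the benzene ring, S9 is bonded to N1 and C3, and C3 and C4 each bear one hydrogen. Counted from the separated molecules: electronic energies, gas phase, geometries from B3LYP-D3(BJ)/def2-SVP throughout. Between M06-2X/def2-TZVP and ωB97M-V/def2-TZVP this step's barrier moves by -1.6 kcal/mol: from 11.1 kcal/mol to 9.5 kcal/mol. Of its class 322 steps are computed alike: for them that move has a median of -1.8 kcal/mol, and eight of ten lie between -2.5 kcal/mol and -1.2 kcal/mol: this step lies inside that span. For a next step of this class computed alike: add the class's median to the barrier at M06-2X/def2-TZVP and allow for 0.7 kcal/mol: in eight of ten or more of these steps the sum lay that near the barrier at ωB97M-V/def2-TZVP. For this step too the sum came within the allowance: 9.3 kcal/mol, 0.2 kcal/mol from its barrier at ωB97M-V/def2-TZVP; without the median added the miss is 1.6 kcal/mol; this step is one of the 322 steps counted.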